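`CC(=O)[C@@H:5](C)[CH2:7][N+:8](C)(C)[O-:4]>>CC(=O)[C:5](C)=[CH2:7].C[N:8](C)[OH:4]`

`C[C@@H:5](C(F)(F)F)[CH2:7][N+:8](C)(C)[O-:4]>>C[C:5](C(F)(F)F)=[CH2:7].C[N:8](C)[OH:4]`

Read from left to right, both reactions drawn here are of one class: each is a Cope elimination.

The single change between the two structures lies on C5: the acetyl member carries an acetyl group there, and the trifluoromethyl member carries a trifluoromethyl group in that position. Each reactant is an amine oxide: N8 bears two methyl groups, the methylene carbon C7 and O4, with a formal positive charge on N8 and a formal negative charge on O4. C7 is joined to C5, and C5 carries, beside the varied group, a methyl group and the hydrogen H5. In both reactions one bond forms and two break: H5-O4 forms, H5-C5 breaks and C7-N8 breaks. C5-C7 rises to a double bond. The varied group stands directly on C5, a reacting atom, and is one bond away from C7. No bond inside the group changes in the drawing. Each reaction gives an alkene and a hydroxylamine. The alkene has C5 and C7 as its doubly bonded carbons, with the methyl group and the varied group on C5 and a methylene end at C7. The hydroxylamine is the same for both members: N8 with its two methyl groups, and O4 bearing the former H5.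

Two barriers that lie 1.0 kcal/mol or less apart count as too close to call; for either member a barrier is the height above the reactant at its lowest located minimum; each structure is the one optimised at B3LYP-D3(BJ)/def2-SVP, whatever the level of its energy; every barrier below is an electronic energy in the gas phase.

The acetyl member comes to a barrier of 9.5 kcal/mol at B3LYP-D3(BJ)/def2-SVP, the trifluoromethyl member to one of 15.8 kcal/mol: the two lie 6.3 kcal/mol apart, and the acetyl member has the lower barrier.

For the acetyl member the barrier at ωB97M-V/def2-TZVP is 14.3 kcal/mol, for the trifluoromethyl member it is 23.5 kcal/mol; the gap is 9.2 kcal/mol, and the lower barrier is the acetyl member's.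

The barriers move by +4.8 kcal/mol for the acetyl member and by +7.7 kcal/mol for the trifluoromethyl member between B3LYP-D3(BJ)/def2-SVP and ωB97M-V/def2-TZVP; taken as the trifluoromethyl member's barrier less the acetyl member's, the gap is +6.3 kcal/mol at B3LYP-D3(BJ)/def2-SVP and +9.2 kcal/mol at ωB97M-V/def2-TZVP, a move of 2.9 kcal/mol.

Among 64 counted pairs that 80 reactions of the class form, the sizes of the moves have these medians: 9.1 kcal/mol for a barrier, 1.9 kcal/mol for a gap; for eight of ten gaps the move is 2.8 kcal/mol or less; of the 56 pairs whose gap is called at B3LYP-D3(BJ)/def2-SVP, the order at ωB97M-V/def2-TZVP is the same in 42, the reverse in none and too close to call in 14; the class's count takes in this pair too.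

If a further pair of this class is in question, the estimate of the gap at ωB97M-V/def2-TZVP is the gap at B3LYP-D3(BJ)/def2-SVP, to within 2.8 kcal/mol in eight cases of ten; a single barrier is another matter: its median move, 9.1 kcal/mol, is at least twice the gap's, 1.9 kcal/mol; what is counted is what the change of level does to a pair's gap, not the error of either level.

This pair's own move of the gap, 2.9 kcal/mol, lies beyond the 2.8 kcal/mol that covers eight cases of ten; the pair's order holds: the acetyl member has the lower barrier at B3LYP-D3(BJ)/def2-SVP and at ωB97M-V/def2-TZVP.

How often such an estimate holds was counted on some computed cases of the class; for further cases it may hold less often.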